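The bonds to make and break come from this drawing: `n1c(N)[c:5]c(nc1)N(C(Nc1c(F)c(ccc1F)NS(=O)(CCC)=O)=O)C[CH:7]=[CH2:3]>>O=S(CCC)(Nc1ccc(c(c1F)NC(=O)N1c2[c:5]([CH2:3][CH:7]C1)c(N)ncn2)F)=O`. What has to form? One new bond, C3-C5, joins the terminal methylene carbon of the allyl group to the ring carbon C5, which carries the radical as drawn. What has to break? No bond breaks outright, but C3-C7 becomes single, and in the product C7 carries the radical. In kind, the step is a closure of a six-membered ring by an aryl radical onto an allyl group.

Which groups sit next to the reacting atoms? C5 lies between two ring carbons, one bearing the amino group and the other the urea nitrogen. C7 is joined through a methylene group to that same nitrogen.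

Now you have two questions. How far apart are C3 and C5 in the transition structure, and how much of the double bond remains there? Look at the reactant side: the double bond shows a C3-C7 distance of 1.32 Å in the path's first minimum. And the saddle point? The computation returns C3-C5 at 2.28 Å at the saddle, with a C3-C7 length of 1.35 Å at the transition state. What about the closed ring? There you read C3-C5 at 1.51 Å at the end of the path, with a C3-C7 length of 1.48 Å at the end of the path.

How high is the climb? Now the energies: counting starts at the minimum at the start of the path, with gas-phase electronic energy. Behind both geometries and energies stands OrbMol v2, a neural network potential. For this step the computation yields a barrier of 8.0 kcal/mol. And where does the step finish? It comes out with a reaction energy that comes to -39.7 kcal/mol from one end of the path to the other. The path was traced from one starting conformer. The potential imitates ωB97M-V with def2-TZVPD.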